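The forecaster had the drawn structures, the list of bonds that change and the question to answer. It had no calculated number at all, neither a length nor an energy. What lay in front of it was this step: `COC(=O)C[C@H:1]1O[CH2:8][CH:3]=[CH:6]1>>COC(=O)C[c:1]1o[cH:8][cH:3][cH:6]1.[H][H]`.

The step drawn here, read from left to right, is a loss of dihydrogen from a five-membered ring (a 1,4-elimination across the ring).

Reading the drawing from the left, the ring has five atoms: C1, the oxygen, C8, C3 and C6. C1 carries H1 and the side chain, a methylene group leading to the methyl ester. C8 carries H8 and one further hydrogen, which stays on the ring. The two carbons stand on either side of the oxygen, and on the far side of the ring they are linked through C6 and C3, which share the drawn double bond. On the right of the arrow, H1-H8 is a new bond, and H1-C1 and C8-H8 are lost. C1-C6 and C3-C8 have risen to double bonds, and C6-C3 has dropped to a single bond. The side chain appears unchanged on both sides of the arrow, and the oxygen stays in the ring.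

The forecaster thought H1-C1 and C8-H8 strong bonds that would have to stretch before H1-H8 and the new ring paid back the cost. The forecaster argued that the ring oxygen should help somewhat and that the ester side chain on C1 should be a weak spectator. From that balance it reasoned its way to a figure for the barrier. H1-C1 was expected to be clearly stretched at the saddle point. H1-H8 was expected to be still longer there than in free dihydrogen. The forecaster expected a central saddle point, with bond breaking and bond making at a like stage.

Now to the geometry. For the pair of leaving hydrogens, the optimised structures give an H1-H8 distance of 0.76 Å at the product end of the path and an H1-H8 distance of 1.06 Å at the transition state. The forecast of 1.02 Å for H1-H8 came out 0.04 Å too short, which counts as a hit.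

Next comes the bond on C1, with an H1-C1 distance of 1.11 Å at the reactant end of the path and an H1-C1 distance of 1.52 Å at the transition state. The forecast of 1.40 Å for H1-C1 came out 0.12 Å too short.

Across the ring stand a C8-H8 distance of 1.11 Å at the reactant end of the path and a C8-H8 distance of 1.50 Å at the transition state. H1-C1 at the transition state, 1.52 Å, and C8-H8, 1.50 Å, are about the same.

Lengths say how far apart the atoms stand; the next question is how much bond is left. By bond order is meant the Wiberg bond order in the IAO basis, by charge the IAO charge, at B3LYP-D3(BJ)/def2-SVP. The three bonds to hydrogen come out with an H1-H8 bond order of 0.42 at the transition state, an H1-C1 bond order of 0.45 and a C8-H8 bond order of 0.47. Inside the ring the optimised saddle point carries a C1-C6 bond order of 1.22, a C3-C8 bond order of 1.24 and a C6-C3 bond order of 1.63.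

How far along is each bond? H1-H8 has covered 42% of the way to its product bond order. On the carbon side, H1-C1 has covered 51% of the way to its product bond order, and C8-H8 has covered 50% of the way to its product bond order. At the transition state, H1-C1 and C8-H8 are about equally far along. On average the three forming and breaking bonds stand at 48% of their change in bond order at the transition state. The blind forecast that the transition state would be central holds: the transition state is central.

Along the way from one end to the other, the path has a single stage. Along the path H1-C1 and C8-H8 change together, and along the path H1-C1 and H1-H8 change together.

What about charge on the two leaving hydrogens? The calculation shows H1 with a charge of 0.12 e at the reactant end of the path and H1 with a charge of -0.01 e at the transition state. For the other one, the computed values are H8 with a charge of 0.12 e at the reactant end of the path and H8 with a charge of 0.00 e at the transition state.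

That leaves the energy. Unless something else is named, an energy here is an electronic energy at ωB97M-V/def2-TZVP on geometries from B3LYP-D3(BJ)/def2-SVP in the gas phase, and a barrier is counted from the minimum at the reactant end of the path. For the step as a whole the calculation gives a reaction energy of 12.9 kcal/mol in electronic energy between the minima at the two ends of the path at ωB97M-V/def2-TZVP//B3LYP-D3(BJ)/def2-SVP in the gas phase.

How far does a surrounding solvent move the climb? Going from the gas phase to the SMD (solvation model based on density) continuum model of acetonitrile at B3LYP-D3(BJ)/def2-SVP, in electronic energy, moves the barrier, counted from the reactant at its lowest located minimum, by 0.8 kcal/mol, which counts as about the same. Likewise, going from the gas phase to the SMD (solvation model based on density) continuum model of toluene at B3LYP-D3(BJ)/def2-SVP, in electronic energy, moves the barrier, counted from the reactant at its lowest located minimum, by 0.2 kcal/mol, which counts as about the same.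

The height of the climb itself comes next. With the saddle point and the minima on both sides kept as optimised at B3LYP-D3(BJ)/def2-SVP, the barrier in electronic energy above the minimum at the reactant end of the path in the gas phase comes to 50.7 kcal/mol at B3LYP-D3(BJ)/def2-SVP, 52.0 kcal/mol at B3LYP-D3(BJ)/def2-TZVP, 49.5 kcal/mol at PBE0-D3(BJ)/def2-SVP, 53.9 kcal/mol at ωB97X-D/def2-SVP and 53.6 kcal/mol at ωB97M-V/def2-TZVP. The blind forecast of 52.0 kcal/mol for the barrier in electronic energy above the minimum at the reactant end of the path at ωB97M-V/def2-TZVP//B3LYP-D3(BJ)/def2-SVP in the gas phase came out 1.6 kcal/mol too low, which counts as a hit.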